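`Cl[C:4]#[N+:8][N-:2]c1ccccc1.Clc1ccc([C:5]#[CH:1])cc1>>Clc1ccc(-[c:5]2[n:2](-c3ccccc3)[n:8][c:4](Cl)[cH:1]2)cc1`

`Cl[C:4]#[N+:8][N-:2]c1ccccc1.COC(OC)[C:5]#[CH:1]>>COC(OC)[c:5]1[n:2](-c2ccccc2)[n:8][c:4](Cl)[cH:1]1`

As drawn, from left to right, either reaction is a 1,3-dipolar cycloaddition of a nitrile imine to an alkyne.

The single change between the two structures lies on the alkyne: C5 carries a 4-chlorophenyl group in the 4-chlorophenyl member and a dimethoxymethyl group in the dimethoxymethyl member. The nitrile imine is the same molecule in both. Its chain runs from C4, which bears a chlorine atom, through N8 to N2, which bears an unsubstituted phenyl ring. C4 and N8 are joined by a triple bond, N8 carries the formal positive charge and N2 the formal negative charge. The alkyne is terminal in both members: C1 bears a hydrogen atom and is joined to C5 by a triple bond. In the 4-chlorophenyl member, the atom attached to C5 is a carbon of a benzene ring that has its chlorine atom para to the alkyne. In the dimethoxymethyl member, the atom attached to C5 is a carbon holding one hydrogen atom and two methoxy groups. Two bonds form, C4-C1 and N2-C5, and no bond breaks as drawn. C5, the atom that carries the changed group, is one end of the new N2-C5 bond. Each product is a pyrazole, a five-membered ring of N2, N8, C4, C1 and C5, with the chlorine atom on C4, the hydrogen atom on C1, the phenyl ring on N2, and on C5 the group that the alkyne brought.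

The kind of energy and the medium stay the same throughout: electronic energy, in the gas phase; the geometries come from B3LYP-D3(BJ)/def2-SVP for both levels; a barrier means, for both members, the height above the separated molecules; a gap is called only where it is larger than 1.0 kcal/mol.

At M06-2X/def2-TZVP, the 4-chlorophenyl member has a barrier of 3.7 kcal/mol and the dimethoxymethyl member one of 4.8 kcal/mol; the gap is 1.1 kcal/mol, and the lower barrier is the 4-chlorophenyl member's.

The 4-chlorophenyl member's barrier stands at 2.7 kcal/mol and the dimethoxymethyl member's at 2.9 kcal/mol at ωB97M-V/def2-TZVP; the gap, 0.2 kcal/mol, is too close to call.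

With the change of level the 4-chlorophenyl member's barrier moves by -1.0 kcal/mol and the dimethoxymethyl member's by -1.9 kcal/mol; the gap, the dimethoxymethyl member's barrier less the 4-chlorophenyl member's, goes from +1.1 kcal/mol to +0.2 kcal/mol: a move of 0.9 kcal/mol.

Taking the counted pairs of the class together, 97 pairs of 120 reactions, barriers move by 1.6 kcal/mol in the median, gaps by 0.2 kcal/mol, each taken without its sign; in eight of ten pairs the gap moves by 0.6 kcal/mol at most; 60 of the pairs have a gap that is called at M06-2X/def2-TZVP: at ωB97M-V/def2-TZVP the order is kept in 56 of these, turned round in none and too close to call in 4; this pair is one of those counted.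

When a further pair of the class is taken up, carry the gap over from M06-2X/def2-TZVP to ωB97M-V/def2-TZVP unchanged and allow 0.6 kcal/mol, which covers eight cases of ten; against a gap's 0.2 kcal/mol, a barrier's own median move is 1.6 kcal/mol: twice as much or more; how true either level is lies outside these numbers.

This pair's gap moves by 0.9 kcal/mol, beyond the allowance of 0.6 kcal/mol; the 4-chlorophenyl member has the lower barrier at M06-2X/def2-TZVP; at ωB97M-V/def2-TZVP the two are too close to call.

How often such an estimate holds was counted on some computed cases of the class; for further cases it may hold less often.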